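Which bonds are lost, which change their order, and what stands on each side of the step `CC(=O)[C:5]1=[CH:1][CH2:2][O:4][S@:8](=O)[CH2:7]1>>CC(=O)[C:5]([CH:1]=[CH2:2])=[CH2:7].O=[S:8]=[O:4]`? As drawn, from left to right, this step is a retro-hetero-Diels-Alder loss of sulfur dioxide from a sultine to a diene.

An acetyl group sits on C5, and a further oxygen, beyond O4, sits on the sulfur S8, which is a stereocentre as drawn; C2 and C7 are methylene carbons, and C1 carries one hydrogen. The reactant `CC(=O)[C:5]1=[CH:1][CH2:2][O:4][S@:8](=O)[CH2:7]1` is one molecule, a ring of six atoms with O4 and S8 as its two heteroatoms. The product side holds two molecules, the open-chain diene `[CH2:2]=[CH:1][C:5](=[CH2:7])C(C)=O` and sulfur dioxide `O=[S:8]=[O:4]`. Two bonds break: C7-S8 and C2-O4. The ring opens at both, and the sulfur departs with its two oxygens, O4 among them. C5-C1 drops to a single bond. C7-C5 rises to a double bond, and C1-C2 rises to a double bond. O4-S8 rises to a double bond. Each of these new double bonds lies between atoms already joined in the reactant, and no pair of atoms that stood apart there is bonded on the product side. The four carbons C7, C5, C1 and C2 make up the diene chain, with C7 and C2 as its methylene ends and the acetyl group on the inner carbon C5.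

The class is one in which one molecule becomes two; a reaction energy here is the product side's energy less the reactant side's, taken between the separate, relaxed molecules of the two sides; the geometries, the harmonic frequencies and the energies all come from one level, B3LYP-D3(BJ)/def2-SVP in the gas phase; each species counts as an ideal gas at 1 atm, 298.15 K. For this step the calculation gives a reaction energy of 20.0 kcal/mol in electronic energy and of 3.6 kcal/mol in free energy: its correction is -16.4 kcal/mol. By itself the entropy term is -14.0 kcal/mol: each of the two products has translation and rotation of its own, where the one reactant had a single share; the remaining -2.4 kcal/mol of the correction comes from zero-point energy and thermal enthalpy. Whatever the class, over 8,144 computed steps in which one molecule becomes two, the largest with 24 non-hydrogen atoms, the middle one of the corrections is -15.1 kcal/mol; four in five stay between -17.1 kcal/mol and -13.3 kcal/mol; for a step whose class is not counted, that gives: electronic reaction energy less 15.1 kcal/mol, margin 2.0 kcal/mol. The margin is too narrow for some kinds of splitting, though, which take off about 18 kcal/mol. Among 326 counted steps of this class the median correction is -16.3 kcal/mol; -17.0 kcal/mol to -15.7 kcal/mol holds four in five; this step's own correction lies inside that range. For a further step of the class: take 16.3 kcal/mol off its electronic reaction energy to obtain the one in free energy; margin 0.7 kcal/mol, that range's farthest reach from its median; both margins are on the correction between the two kinds of energy, neither on the level's own error. Here the rule by the count of molecules yields 4.9 kcal/mol and the calculation 3.6 kcal/mol: a gap of 1.3 kcal/mol, inside that rule's margin of 2.0 kcal/mol. With the class known, 20.0 kcal/mol less 16.3 kcal/mol comes to 3.7 kcal/mol, which leaves 0.1 kcal/mol to the computed 3.6 kcal/mol, inside the class's margin of 0.7 kcal/mol; of the two the class's rule lands nearer. Oxidised sulfur needs a larger basis than def2-SVP. With the geometries unchanged, a better level, ωB97M-V/def2-TZVP, gives this step an electronic reaction energy of +14.0 kcal/mol. In free energy that makes -2.4 kcal/mol, which is downhill, not uphill.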